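Which groups sit at the reacting atoms? In the diazo compound `COC(=O)[C:6](C#N)=[N+:5]=[N-:9]`, C6 bears a methyl ester group and a cyano group and is double-bonded to N5, which carries a formal positive charge; N9, at the end of the chain, carries a formal negative charge. In the alkyne `CC(=O)[C:4]#[CH:1]`, the triple bond joins C4, which bears an acetyl group, to C1, which bears a hydrogen. The product side is `COC(=O)[C@@:6]1(C#N)[N:5]=[N:9][CH:1]=[C:4]1C(C)=O`.

As drawn, from left to right, this step is a 1,3-dipolar cycloaddition of a diazo compound to an alkyne.

Which bonds are new on the product side? C6-C4 is a new bond and N9-C1 is a new bond, so two bonds form. Each joins one end of the three-atom chain C6, N5, N9 to one alkyne carbon: the carbon with the ester and cyano groups meets the carbon with the acetyl group.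

Which bonds are gone? No bond breaks outright. C6-N5 drops to a single bond. C4-C1, a triple bond in the alkyne, stands as a double bond in the product. The formal charges on N5 and N9 are absent from the product.

What does the product hold at C6? The molecule has a five-membered ring of C6, N5, N9, C1 and C4. C6 has four neighbours, the ester carbon, the cyano carbon, N5 and C4, and is drawn as a stereocentre.

Only the level of the energy changes: the geometries are those of B3LYP-D3(BJ)/def2-SVP; all energies are electronic energies in the gas phase; reaction energies are differences between the separate, relaxed molecules of the two sides. At B3LYP/def2-SVP this step's reaction energy is -34.3 kcal/mol; at B3LYP-D3(BJ)/def2-SVP it is -42.5 kcal/mol, a shift of -8.2 kcal/mol. Among the 479 steps counted for this class, the median shift is -7.3 kcal/mol, with eight of ten between -9.5 kcal/mol and -5.5 kcal/mol; among those counted, this step lies inside that span. For a further step of this class, take 7.3 kcal/mol off the value at B3LYP/def2-SVP, and the result estimates its reaction energy at B3LYP-D3(BJ)/def2-SVP, give or take 2.2 kcal/mol (how far the span above reaches from its median); the margin is on the shift between the two levels alone, not on how accurate either level is. On this step: -34.3 kcal/mol less 7.3 kcal/mol gives -41.6 kcal/mol; the calculation at B3LYP-D3(BJ)/def2-SVP has -42.5 kcal/mol; the difference, 0.9 kcal/mol, is inside the margin.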